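Which groups sit on or next to the reacting atoms in `C/[N+:8]([CH2-:1])=[CH:7]\C#N.C[Se][CH:5]=[CH2:2]>>C[Se][C@@H:5]1[C@@H:7](C#N)[N:8](C)[CH2:1][CH2:2]1`? In the molecule on the left, N8 carries a methyl group and a formal positive charge. N8 is bonded to C1, a methylene end with a formal negative charge, and it is joined by a double bond to C7. C7 holds one hydrogen and a cyano group. In the molecule on the right, C5 and C2 are joined by a double bond. C5 holds one hydrogen and a selenium atom, and that selenium carries a methyl group. C2 is a terminal methylene with two hydrogens.

As drawn, from left to right, this step is a 1,3-dipolar cycloaddition of an azomethine ylide to an alkene.

Which atom of the ylide meets which atom of the alkene? Two bonds form. C7, the carbon with the cyano group, meets C5, the carbon with the selenium atom, and C7-C5 is the new bond between them. The two methylene ends, C1 and C2, meet in the new bond C1-C2. In the same step, C5-C2 and C7-N8 each drop to a single bond.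

What do these two new bonds build? The product holds a five-membered ring, which reads round as N8, C1, C2, C5, C7 and back to N8. The ring nitrogen N8 stands between C1 and C7. C1 and C2 are neighbouring ring methylene groups. C5 and C7 are neighbouring ring carbons, each with one hydrogen, and each is drawn with a defined configuration. The product carries no formal charges.

Where do the groups end up? N8 keeps its methyl group, C7 keeps its cyano group, and C5 keeps its selenium atom with the methyl group on it. The selenium stands outside the ring. The product holds every atom of the two molecules, so the step forms one molecule and releases nothing.

What shape does the passage take? The transition state of this step is exo.

How far have C7-C5 and C1-C2 come at the saddle point?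

A bond's progress is the share made of its change in Wiberg bond order from end to end of the path; the energies, electronic, in the gas phase, at B3LYP-D3(BJ)/def2-SVP, count from the complex of the two partners. 3.9 kcal/mol is the barrier, -46.3 kcal/mol the reaction energy. At the saddle point C7-C5 measures 2.60 Å (bond order 0.21) and C1-C2 measures 2.28 Å (bond order 0.32).

The 258 steps of its class, computed alike, have a median of 27% for how far the two forming bonds have come at the saddle point, and eight of ten lie between 20% and 30%; here it is 25% on the mean: this step lies inside that span. These steps split at their median reaction energy, -43.0 kcal/mol: the more downhill half has its saddle points at a median of 26%, the other half at 27%: in this class the two halves do not part clearly; this step is of the more downhill half. Its class beside two others computed alike, in the order of their median reaction energies; each gives that median and the median of how far the bonds have come at the saddle points: this step's own class, 258 steps: -43.0 kcal/mol, 27%; 90 steps of the kind a [3,3]-sigmatropic rearrangement of an allylic imidate to an amide (the Overman type): -19.1 kcal/mol, 45%; 42 steps of the kind a Chugaev elimination: +2.6 kcal/mol, 45%. For steps of this kind the more reliable ωB97M-V/def2-TZVP puts the reaction energy about 9 kcal/mol lower than B3LYP-D3(BJ)/def2-SVP does, which would make it about -55 kcal/mol for this step. At ωB97M-V/def2-TZVP the median reaction energy for this step's class would be about -52 kcal/mol in place of -43.0 kcal/mol.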